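I take the step as drawn: `Clc1ccc([C:2]2=[CH:3][CH:1]=[CH:8][C@H:5]2[SiH3:6])cc1>>Clc1ccc([C@@:2]2([SiH3:6])[CH:5]=[CH:8][CH:1]=[CH:3]2)cc1`.

Si6-C2 has to form. Si6-C5 has to break. In the reactant the silyl group stands on C5, and C2 carries the chlorophenyl group. C2 and C5 are neighbours in the five-membered ring, so the silicon moves across one ring bond. The rest of the ring has to answer. C5-C8 rises to a double bond, and C3-C1 rises to a double bond. C2-C3 drops to a single bond, and C1-C8 drops to a single bond. In the product C2 bears both the silyl group and the chlorophenyl group, and C5 is left with its hydrogen.

As drawn, from left to right, this step is a [1,5]-sigmatropic shift of a silyl group around a cyclopentadiene ring.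

That settles the bonds. Now I turn to the energy. What do I mean by the barrier of this saddle point? How high is it? What happens to that number when I keep the structures and change the method for the energy? And where does the step end?

I commit to one convention now: barriers are counted from the reactant at its lowest located minimum; unless something else is named they are given in electronic energy, in the gas phase, at ωB97M-V/def2-TZVP//B3LYP-D3(BJ)/def2-SVP. Counted that way, the saddle point stands at a 14.5 kcal/mol barrier in electronic energy above the reactant at its lowest located minimum at ωB97M-V/def2-TZVP//B3LYP-D3(BJ)/def2-SVP in the gas phase. I write that down as my reference and move on.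

Next I line up the methods for this same saddle point. Keeping the structures of the saddle point and of the minima on both sides as B3LYP-D3(BJ)/def2-SVP gave them, the barrier in electronic energy above the reactant at its lowest located minimum in the gas phase is 17.2 kcal/mol at B3LYP-D3(BJ)/def2-SVP, 14.8 kcal/mol at M06-2X/6-31G(d), 16.6 kcal/mol at ωB97X-D/def2-SVP, 16.0 kcal/mol at ωB97X-D/def2-TZVP and 14.5 kcal/mol at ωB97M-V/def2-TZVP. I go through them one at a time, each against the method that produced the geometry. I note that set against B3LYP-D3(BJ)/def2-SVP, M06-2X/6-31G(d)//B3LYP-D3(BJ)/def2-SVP lowers the barrier, counted from the reactant at its lowest located minimum, by 2.3 kcal/mol, both in electronic energy in the gas phase. I also note that set against B3LYP-D3(BJ)/def2-SVP, ωB97X-D/def2-SVP//B3LYP-D3(BJ)/def2-SVP moves the barrier, counted from the reactant at its lowest located minimum, by 0.6 kcal/mol, which counts as about the same, both in electronic energy in the gas phase. And I note that set against B3LYP-D3(BJ)/def2-SVP, ωB97X-D/def2-TZVP//B3LYP-D3(BJ)/def2-SVP lowers the barrier, counted from the reactant at its lowest located minimum, by 1.2 kcal/mol, both in electronic energy in the gas phase.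

That leaves the other end of the path. The step shows a reaction energy of 7.7 kcal/mol in electronic energy between the minima at the two ends of the path at B3LYP-D3(BJ)/def2-SVP in the gas phase. The step has a reaction energy of 5.4 kcal/mol in electronic energy between the minima at the two ends of the path at ωB97M-V/def2-TZVP//B3LYP-D3(BJ)/def2-SVP in the gas phase.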